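In `C[Se@@:4](=[O:9])[CH2:3][CH2:6]c1ccc(Br)cc1>>C[Se:4][OH:9].Brc1ccc([CH:6]=[CH2:3])cc1`, the left side is one molecule, and its reacting atoms sit in a short chain. Se4 carries a methyl group, a double bond to the oxygen O9 and a single bond to the methylene carbon C3, and it is drawn with a defined configuration. C3 is joined to C6, a second methylene carbon, and C6 bears the hydrogen H6, one further hydrogen and a benzene ring with a bromine atom para to the chain. The step drawn here, read from left to right, is a selenoxide syn elimination.

Five bonds change, and every one of them lies among the atoms Se4, O9, C3, C6 and H6. The C3-Se4 bond breaks, which takes the selenium away from the carbon chain. The H6-C6 bond breaks as well, and H6 goes to the oxygen: H6-O9 is the new bond. C6-C3, a single bond on the left, rises to a double bond, and Se4-O9 drops from a double bond to a single bond. The hydrogen that travels starts on C6, two bonds away from Se4 along the chain, and it lands on O9, which is attached to Se4. The methyl group, the benzene ring and the bromine stand outside the list of changing bonds. One molecule goes in and two come out. In the selenium product, Se4 keeps its methyl group and O9 now bears the former H6. In the other product, `[CH2:3]=[CH:6]c1ccc(Br)cc1`, C6 bears the ring and one hydrogen, and C3 is a methylene end.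

The geometries come from B3LYP-D3(BJ)/def2-SVP; the barriers, electronic energies in the gas phase, count from the reactant at its lowest located minimum. 23.7 kcal/mol at M06-2X/def2-TZVP, 24.7 kcal/mol at ωB97M-V/def2-TZVP: this step's barrier moves by +1.0 kcal/mol between the two. Eight of ten of the 62 steps of its class computed alike show a move between +0.4 kcal/mol and +1.1 kcal/mol, with a median of +0.8 kcal/mol: this step lies inside that span. For a next step of this class computed alike: add the class's median to the barrier at M06-2X/def2-TZVP and allow for 0.4 kcal/mol: in eight of ten or more of these steps the sum lay that near the barrier at ωB97M-V/def2-TZVP. For this step the sum is 24.5 kcal/mol and the barrier at ωB97M-V/def2-TZVP 24.7 kcal/mol: 0.2 kcal/mol apart, within the allowance; with nothing added the two barriers lie 1.0 kcal/mol apart; this step is one of the 62 steps counted.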